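`N#Cc1ccc([N:9]=[N+:2]=[N-:3])cc1.C[Se][CH:5]=[CH2:7]`

Exam question: what happens to the addition of an aryl azide to an alkene when a methylseleno group takes the place of a methyl group on C5?

The reaction as drawn for the methylseleno member is `N#Cc1ccc([N:9]=[N+:2]=[N-:3])cc1.C[Se][CH:5]=[CH2:7]>>C[Se][C@H:5]1[N:3]=[N:2][N:9](c2ccc(C#N)cc2)[CH2:7]1`. The varied group sits directly on C5, an atom that gains a bond: N3-C5 forms there. The other new bond, N9-C7, forms at the methylene end of the alkene, one atom away from the varied group. The cyanophenyl group stands on N9 in both members. The alkene bond C7-C5 drops to a single bond, and N9-N2 drops to a single bond as well. The product `C[Se][C@@H]1CN(c2ccc(C#N)cc2)N=N1` holds a five-membered ring.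

Three questions are open. How high is the barrier in each member? Does anything differ at the transition state, above all at C5? Where does each member end?

The barrier comes next. What follows is electronic energy at ωB97M-V/def2-TZVP on geometries from B3LYP-D3(BJ)/def2-SVP in the gas phase, with each barrier counted from the separated molecules, wherever nothing else is named. Going from the methyl member to the methylseleno member raises the barrier in electronic energy above the separated molecules at ωB97M-V/def2-TZVP//B3LYP-D3(BJ)/def2-SVP in the gas phase by 1.2 kcal/mol, from 19.6 kcal/mol to 20.8 kcal/mol.

Now the two transition states, each with the reacting atoms in a ring of five. By bond order is meant the Wiberg bond order in the IAO basis, by charge the IAO charge, at B3LYP-D3(BJ)/def2-SVP. In the calculation, the transition state is early in both members.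

The group stands on C5. The bond that closes at this carbon is N3-C5, and then N9-C7 comes into question. How far has each come, and what charges sit on the atoms they join? The two members are about the same in the share of its change in bond order that N9-C7 has made, the share of its change in bond order that N3-C5 has made, the charge on N9, the charge on N3 and the charge on C7, all at the transition state.

That leaves C5 itself, the atom carrying the varied group: the charge on C5 at the transition state of the methylseleno member, -0.27 e, is more negative than that at the transition state of the methyl member, -0.12 e.

At the end of the path stands the ring, and here the reaction energy in electronic energy between the separate, relaxed molecules of the two sides at ωB97M-V/def2-TZVP//B3LYP-D3(BJ)/def2-SVP in the gas phase for the methylseleno member, -31.0 kcal/mol, is higher than that for the methyl member, -32.8 kcal/mol.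

One further look goes back to the barriers: the barrier in electronic energy above the separated molecules at B3LYP-D3(BJ)/def2-SVP in the gas phase for the methyl member, 13.1 kcal/mol, is lower than that for the methylseleno member, 14.5 kcal/mol.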